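Both reactions join the nitrile oxide `CC#[N+][O-]` to a terminal alkyne, and the two alkynes differ in one group. In the first reaction, `C[C:4]#[N+:3][O-:6].COC[C:9]#[CH:7]>>COC[c:9]1[c:4](C)[n:3][o:6][cH:7]1`, a methoxymethyl group sits on C9, attached through a saturated carbon with the oxygen one atom beyond it. In the second, `C[C:4]#[N+:3][O-:6].COB(OC)[C:9]#[CH:7]>>COB(OC)[c:9]1[c:4](C)[n:3][o:6][cH:7]1`, a dimethoxyboryl group sits on C9, with boron bonded straight to that alkyne carbon and two methoxy groups on boron. The other alkyne carbon, C7, carries a hydrogen in both. Two bonds form: C4-C9 joins the nitrile carbon to the substituted alkyne carbon, and O6-C7 joins the oxide oxygen to the terminal carbon. The changed group therefore stands on an atom that gains a new bond.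

The forecaster reasoned that the methoxymethyl group would behave as a simple alkyl substituent and barely perturb the alkyne orbitals. The forecaster reasoned that the empty p orbital on boron would conjugate with the triple bond and would lower the alkyne's empty orbital. It thought that the group would also polarize the triple bond and make C7 more electrophilic toward the dipole oxygen. It thought that the two methoxy oxygens would blunt this acceptor character by donating into boron. The forecaster expected the dimethoxyboryl member to have the lower barrier, with a moderate gap.

Unless the sentence names something else, read every energy as electronic energy at ωB97M-V/def2-TZVP on geometries from B3LYP-D3(BJ)/def2-SVP in the gas phase and every barrier as measured from the separated molecules. The blind forecast that the dimethoxyboryl member would have the lower barrier holds: the barrier in electronic energy above the separated molecules at ωB97M-V/def2-TZVP//B3LYP-D3(BJ)/def2-SVP in the gas phase for the dimethoxyboryl member, 11.9 kcal/mol, is lower than that for the methoxymethyl member, 14.0 kcal/mol. For the size of the gap, the blind forecast of 3.0 kcal/mol for the gap by which the dimethoxyboryl member would lie below the other, both barriers taken in electronic energy above the separated molecules at ωB97M-V/def2-TZVP//B3LYP-D3(BJ)/def2-SVP in the gas phase, came out 0.9 kcal/mol too large, which counts as a hit. Taken from one member to the other, the barrier in electronic energy above the separated molecules at ωB97M-V/def2-TZVP//B3LYP-D3(BJ)/def2-SVP in the gas phase of the methoxymethyl member lies 2.1 kcal/mol above that of the dimethoxyboryl member. Beside this pair, the barrier in electronic energy above the separated molecules at B3LYP-D3(BJ)/def2-SVP in the gas phase for the dimethoxyboryl member, 8.3 kcal/mol, and that for the methoxymethyl member, 9.0 kcal/mol, are about the same.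

The transition states come next, each with the reacting atoms in a ring of five atoms. For these structures, bond orders are Wiberg bond orders in the IAO basis, at B3LYP-D3(BJ)/def2-SVP. The group stands on C9. The next bond to ask about is C4-C9, which links that carbon to the nitrile carbon. The optimised structures show C4-C9 at 2.26 Å and O6-C7 at 2.19 Å at the transition state of the dimethoxyboryl member, and C4-C9 at 2.24 Å and O6-C7 at 2.27 Å at the transition state of the methoxymethyl member. The two members are about the same in the C4-C9 distance, the share of its change in bond order that C4-C9 has made and the share of its change in bond order that O6-C7 has made, all at the transition state. Inside each member, the two forming bonds can also be set against each other. At the transition state of the dimethoxyboryl member, O6-C7 and C4-C9 are about equally far along, and C4-C9 and O6-C7 are about equally far along at the transition state of the methoxymethyl member. Along the path, the transition state is early in both members.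

The step ends at the isoxazoles `COCc1conc1C` and `COB(OC)c1conc1C`. For these end points, the reaction energy in electronic energy between the separate, relaxed molecules of the two sides at ωB97M-V/def2-TZVP//B3LYP-D3(BJ)/def2-SVP in the gas phase for the methoxymethyl member, -84.4 kcal/mol, is lower than that for the dimethoxyboryl member, -80.8 kcal/mol.

One distance remains, O6-C7, the bond that reaches the carbon bearing the hydrogen. O6-C7 at the transition state of the dimethoxyboryl member, 2.19 Å, is shorter than that bond at the transition state of the methoxymethyl member, 2.27 Å. Does the O6-C7 distance at the transition state go along with the barrier here?

In this pair the lower barrier in electronic energy above the separated molecules at ωB97M-V/def2-TZVP//B3LYP-D3(BJ)/def2-SVP in the gas phase goes with the shorter O6-C7 distance at the transition state.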